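I start from the drawing: `COC(=O)[CH:3]=[C:5](C)C.C[C:8](=[O:1])[O:7][OH:10]>>COC(=O)[C@@H:3]1[C:5](C)(C)[O:10]1.C[C:8]([OH:1])=[O:7]`. C5 carries two methyl groups. C3 carries one hydrogen and the ester group. O10 is the outer peroxide oxygen and holds H10. O7 links it to C8, and C8 bears the carbonyl oxygen O1 and a methyl group.

I compare the two sides. Three bonds form: C3-O10, C5-O10 and H10-O1. Two break: O10-H10 and O10-O7. C3-C5 drops to a single bond. C8-O1 drops to a single bond, and O7-C8 rises to a double bond. The step drawn here, read from left to right, is an epoxidation of an alkene by a peracid (the Prilezhaev reaction).

How high should the barrier be? The forecaster reasoned that the two methyl groups would push electron density into the double bond, and that this would lower the barrier. It reasoned that the ester group would withdraw electron density and raise the barrier. The forecaster concluded that the two effects would largely offset. It expected a barrier in the middle of the range for such transfers.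

And how far down should the products lie? The forecaster argued that a weak oxygen-oxygen bond would be exchanged for two carbon-oxygen bonds in what it mistook for a very stable ring, though an epoxide is highly strained. It expected the acid to regain a full carbonyl group, and it expected a strongly downhill step.

Now I want the number. Unless something else is named, an energy here is an electronic energy at ωB97M-V/def2-TZVP on geometries from B3LYP-D3(BJ)/def2-SVP in the gas phase, and a barrier is counted from the separated molecules. The calculation gives a barrier in electronic energy above the separated molecules at ωB97M-V/def2-TZVP//B3LYP-D3(BJ)/def2-SVP in the gas phase that comes to 24.2 kcal/mol. The blind forecast of 17.0 kcal/mol for the barrier in electronic energy above the separated molecules at ωB97M-V/def2-TZVP//B3LYP-D3(BJ)/def2-SVP in the gas phase lies 7.2 kcal/mol under the calculated value.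

Next I settle the zero. The complex of the two partners is a second starting point. From it I take a barrier in electronic energy above the complex of the two partners at ωB97M-V/def2-TZVP//B3LYP-D3(BJ)/def2-SVP in the gas phase that comes to 28.6 kcal/mol. I move to the geometry's own level for the gap between the two zeros. Counted from the complex of the two partners the barrier in electronic energy at B3LYP-D3(BJ)/def2-SVP in the gas phase is 6.6 kcal/mol higher than counted from the separated molecules. One caution: in a basis of this size each partner borrows the other's basis functions once the two are close, which lowers the complex and the transition state by a few kcal/mol against the separated molecules (basis-set superposition).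

I keep the geometries and change the level. On the geometries optimised at B3LYP-D3(BJ)/def2-SVP, the saddle point's and those of the minima on both sides, the barrier in electronic energy above the separated molecules in the gas phase comes to 12.6 kcal/mol at B3LYP-D3(BJ)/def2-SVP, 16.8 kcal/mol at B3LYP/6-31G(d), 26.2 kcal/mol at M06-2X/6-311+G(d,p), 26.6 kcal/mol at M06-2X/6-31G(d) and 24.2 kcal/mol at ωB97M-V/def2-TZVP. I take each shift on its own. First, in electronic energy in the gas phase, the change from B3LYP-D3(BJ)/def2-SVP to B3LYP/6-31G(d)//B3LYP-D3(BJ)/def2-SVP raises the barrier, counted from the separated molecules, by 4.2 kcal/mol. Then, in electronic energy in the gas phase, the change from B3LYP-D3(BJ)/def2-SVP to M06-2X/6-31G(d)//B3LYP-D3(BJ)/def2-SVP raises the barrier, counted from the separated molecules, by 14.0 kcal/mol. Likewise, in electronic energy in the gas phase, the change from B3LYP-D3(BJ)/def2-SVP to M06-2X/6-311+G(d,p)//B3LYP-D3(BJ)/def2-SVP raises the barrier, counted from the separated molecules, by 13.6 kcal/mol.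

The continuum media come last. Going from the gas phase to a conductor-like polarizable continuum model of acetonitrile at B3LYP-D3(BJ)/def2-SVP, in electronic energy, moves the barrier, counted from the separated molecules, by 0.9 kcal/mol, which counts as about the same, and going from the gas phase to the SMD (solvation model based on density) continuum model of acetonitrile at B3LYP-D3(BJ)/def2-SVP, in electronic energy, moves the barrier, counted from the separated molecules, by 0.1 kcal/mol, which counts as about the same. Two media remain. Going from the gas phase to a conductor-like polarizable continuum model of toluene at B3LYP-D3(BJ)/def2-SVP, in electronic energy, moves the barrier, counted from the separated molecules, by 0.4 kcal/mol, which counts as about the same, and going from the gas phase to the SMD (solvation model based on density) continuum model of toluene at B3LYP-D3(BJ)/def2-SVP, in electronic energy, moves the barrier, counted from the separated molecules, by 0.5 kcal/mol, which counts as about the same.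

Where does the step lead? I write down a reaction energy of -48.9 kcal/mol in electronic energy between the separate, relaxed molecules of the two sides at ωB97M-V/def2-TZVP//B3LYP-D3(BJ)/def2-SVP in the gas phase. The blind forecast of -52.0 kcal/mol for the reaction energy in electronic energy between the separate, relaxed molecules of the two sides at ωB97M-V/def2-TZVP//B3LYP-D3(BJ)/def2-SVP in the gas phase lies 3.1 kcal/mol under the calculated value. The path itself has a reaction energy of -53.4 kcal/mol in electronic energy between the minima at the two ends of the path at ωB97M-V/def2-TZVP//B3LYP-D3(BJ)/def2-SVP in the gas phase. Its geometry level has a reaction energy of -52.4 kcal/mol in electronic energy between the minima at the two ends of the path at B3LYP-D3(BJ)/def2-SVP in the gas phase.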